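Start with what is drawn. The reactant `C[N:2]([CH3:1])[CH2:7]C=O` is a tertiary amine. N2 carries a plain methyl group, the methyl carbon C1 with its hydrogen H1, and the methylene carbon C7 with its hydrogen H7. C7 in turn sits next to the aldehyde group, so the two carbons that take part are both attached to the same nitrogen, and one of them also has a carbonyl carbon as neighbour.

The products are `C[N+:2](=[CH2:1])[CH:7]=C[O-]` and `[H][H]`. Reading one side against the other, two bonds to hydrogen go and one comes. C1-H1 breaks, C7-H7 breaks, and H1-H7 forms as the hydrogen molecule leaves. In the fragment that stays, C1-N2 rises to a double bond, nitrogen is drawn with a positive charge, the carbon-oxygen double bond drops to a single bond, and the former aldehyde oxygen is drawn with a negative charge beside a new carbon-carbon double bond starting at C7. At the saddle point the reacting atoms C1, N2, C7, H7 and H1 form a ring of five atoms.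

The saddle point and the minima on both sides of it were optimised at B3LYP-D3(BJ)/def2-SVP; each of the other levels is a single point on those geometries. A barrier quoted for a step like this always belongs to some level. How high is it for this loss of hydrogen, and how much does the number move when the level is changed? For the energies a convention is needed: what follows is electronic energy at B3LYP-D3(BJ)/def2-SVP in the gas phase wherever nothing else is named, with each barrier counted from the minimum at the reactant end of the path.

The shifts come before the barriers themselves. Take away only the dispersion term: set against B3LYP-D3(BJ)/def2-SVP, B3LYP/def2-SVP//B3LYP-D3(BJ)/def2-SVP raises the barrier, counted from the minimum at the reactant end of the path, by 2.1 kcal/mol, both in electronic energy in the gas phase. Next comes a change of both method and basis set: set against B3LYP-D3(BJ)/def2-SVP, M06-2X/def2-TZVP//B3LYP-D3(BJ)/def2-SVP raises the barrier, counted from the minimum at the reactant end of the path, by 8.0 kcal/mol, both in electronic energy in the gas phase. For the last level in the row, set against B3LYP-D3(BJ)/def2-SVP, ωB97M-V/def2-TZVP//B3LYP-D3(BJ)/def2-SVP raises the barrier, counted from the minimum at the reactant end of the path, by 8.0 kcal/mol, both in electronic energy in the gas phase.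

Now the heights, in the same order. With the geometry's own level as the starting point, the barrier in electronic energy above the minimum at the reactant end of the path in the gas phase, always with the saddle point and the minima on both sides as optimised at B3LYP-D3(BJ)/def2-SVP, comes to 59.7 kcal/mol at B3LYP-D3(BJ)/def2-SVP, 61.8 kcal/mol at B3LYP/def2-SVP, 67.7 kcal/mol at M06-2X/def2-TZVP and 67.7 kcal/mol at ωB97M-V/def2-TZVP.

What about the energy of the products against the reactant? At the geometry's own level the calculation gives a 45.2 kcal/mol reaction energy in electronic energy between the minima at the two ends of the path at B3LYP-D3(BJ)/def2-SVP in the gas phase. With the dispersion term left out it gives a 45.4 kcal/mol reaction energy in electronic energy between the minima at the two ends of the path at B3LYP/def2-SVP//B3LYP-D3(BJ)/def2-SVP in the gas phase. The third level gives a 48.9 kcal/mol reaction energy in electronic energy between the minima at the two ends of the path at M06-2X/def2-TZVP//B3LYP-D3(BJ)/def2-SVP in the gas phase. The fourth gives a 51.9 kcal/mol reaction energy in electronic energy between the minima at the two ends of the path at ωB97M-V/def2-TZVP//B3LYP-D3(BJ)/def2-SVP in the gas phase.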